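How high is the barrier of the step below, given that one saddle point can be quoted as several numbers, each correct for its own kind of energy and its own starting point?

The reaction as drawn is `C[Si](C)(C)/[CH:7]=[CH:5]\[CH:2]=[CH2:8].FC[CH:4]=[O:6]>>C[Si](C)(C)[C@@H:7]1[CH:5]=[CH:2][CH2:8][O:6][C@H:4]1CF`. In the first partner the trimethylsilyl group sits on C7, at one end of the four-carbon chain C7, C5, C2, C8, and the other end, C8, is a bare methylene end. In the second partner the fluoromethyl group sits on C4, the carbonyl carbon, which is double-bonded to O6. The new bonds C7-C4 and C8-O6 form, and the product is a six-membered ring that holds O6. C5-C2 rises to a double bond, while C7-C5, C2-C8 and C4-O6 each drop to a single bond. The step drawn here, read from left to right, is a hetero-Diels-Alder reaction of a diene with a heterodienophile. At the transition state the reacting atoms form a ring of six atoms, and the shape is endo.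

What is the height of that saddle point, and how far does the figure move with the kind of energy and with the starting point of the count? Here the level is ωB97M-V/def2-TZVP//B3LYP-D3(BJ)/def2-SVP in the gas phase, energies are told in electronic energy and a barrier is measured from the separated molecules, save where something else is named. The calculation gives a barrier of 23.4 kcal/mol in electronic energy above the separated molecules at ωB97M-V/def2-TZVP//B3LYP-D3(BJ)/def2-SVP in the gas phase.

Now the kinds of energy, one at a time. The next one brings a barrier of 26.2 kcal/mol in electronic energy with zero-point energy above the separated molecules at ωB97M-V/def2-TZVP//B3LYP-D3(BJ)/def2-SVP in the gas phase. Thermal terms then lead to a barrier of 24.9 kcal/mol in enthalpy above the separated molecules at ωB97M-V/def2-TZVP//B3LYP-D3(BJ)/def2-SVP in the gas phase. The step next carries a barrier of 40.6 kcal/mol in free energy (harmonic, 1 atm) above the separated molecules at ωB97M-V/def2-TZVP//B3LYP-D3(BJ)/def2-SVP in the gas phase.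

The treatment of low modes after Grimme gives each vibration an entropy between that of a harmonic oscillator and that of a free rotor, the closer to the rotor the softer the vibration, while zero-point energy and enthalpy stay harmonic. This treatment yields a barrier of 40.7 kcal/mol in free energy (low modes after Grimme, 1 atm) above the separated molecules at ωB97M-V/def2-TZVP//B3LYP-D3(BJ)/def2-SVP in the gas phase. The standard state is the remaining change, and it leads to a barrier of 38.7 kcal/mol in free energy (harmonic, 1 M) above the separated molecules at ωB97M-V/def2-TZVP//B3LYP-D3(BJ)/def2-SVP in the gas phase. With both changes in place the step has a barrier of 38.8 kcal/mol in free energy (low modes after Grimme, 1 M) above the separated molecules at ωB97M-V/def2-TZVP//B3LYP-D3(BJ)/def2-SVP in the gas phase.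

From where is the barrier counted? Starting from the complex, the calculation has a barrier of 25.6 kcal/mol in electronic energy above the complex of the two partners at ωB97M-V/def2-TZVP//B3LYP-D3(BJ)/def2-SVP in the gas phase. The same starting point also carries a barrier of 30.6 kcal/mol in free energy (harmonic, 1 M) above the complex of the two partners at ωB97M-V/def2-TZVP//B3LYP-D3(BJ)/def2-SVP in the gas phase.

How far apart do the two starting points lie? Counted from the complex of the two partners the barrier in electronic energy at B3LYP-D3(BJ)/def2-SVP in the gas phase is 4.5 kcal/mol higher than counted from the separated molecules. One caution: in a basis of this size each partner borrows the other's basis functions once the two are close, which lowers the complex and the transition state by a few kcal/mol against the separated molecules (basis-set superposition).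

Where does the step lead? The path has a -26.2 kcal/mol reaction energy in electronic energy between the minima at the two ends of the path at B3LYP-D3(BJ)/def2-SVP in the gas phase. It also has a -27.6 kcal/mol reaction energy in electronic energy between the minima at the two ends of the path at ωB97M-V/def2-TZVP//B3LYP-D3(BJ)/def2-SVP in the gas phase.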